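Student: What becomes of this azide and this alkyne when they react, and what does the path between them look like?

Tutor: Let us take it slowly, and start with the bonds that have to be made. In `Fc1ccc([N:8]=[N+:6]=[N-:3])cc1.c1coc([C:9]#[CH:4])n1>>Fc1ccc(-[n:8]2[n:6][n:3][cH:4][c:9]2-c2ncco2)cc1`, N8-C9 and N3-C4 are the two bonds that form, and the drawing marks no bond as broken. Now read the labels. N8 is the azide nitrogen attached to the benzene ring, and the fluorine stands opposite it on that ring. N6 is the middle nitrogen of the azide and bears the formal positive charge. N3 is the terminal nitrogen and bears the formal negative charge. On the alkyne, a triple bond joins C9 and C4. C9 carries the oxazole ring and C4 carries the hydrogen. The labels therefore fix which way round the two partners join: the nitrogen with the benzene ring goes to the carbon with the oxazole ring, and the terminal nitrogen goes to the carbon with the hydrogen.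

The product `Fc1ccc(-[n:8]2[n:6][n:3][cH:4][c:9]2-c2ncco2)cc1` contains a new five-membered ring with three nitrogens in a row. Its benzene and oxazole rings stand on neighbouring ring atoms, N8 and C9.

As drawn, from left to right, this step is a 1,3-dipolar cycloaddition of an azide to an alkyne.

Two conventions will help us read what comes next. Unless something else is named, an energy here is an electronic energy at B3LYP-D3(BJ)/def2-SVP in the gas phase and a barrier is counted from the complex of the two partners. Also, bond orders are Wiberg bond orders in the IAO basis and charges are IAO charges.

The path has a single stage. So where along that path does the transition state lie? The transition state is reached at 28% of the stretch of the path in which the bonds change. And judged by the bonds themselves, is that early or late? Early or late is judged here by the bond orders: on average the two forming bonds have come 22% of their way at the transition state (early under 40%, late over 60%), which makes it early; the place on the way, in per cent of the stretch, is a second measure. How high is that transition state? The calculation finds a 20.1 kcal/mol barrier in electronic energy above the complex of the two partners at B3LYP-D3(BJ)/def2-SVP in the gas phase. Right beside it stands a 23.9 kcal/mol barrier in electronic energy above the complex of the two partners at ωB97M-V/def2-TZVP//B3LYP-D3(BJ)/def2-SVP in the gas phase.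

Now walk on along the path, and keep your eye on the pairs N8-C9 and N3-C4. 52% of the way along the stretch of the path in which the bonds change, the electronic energy at B3LYP-D3(BJ)/def2-SVP in the gas phase lies 9.3 kcal/mol above the complex of the two partners; N8-C9 measures 2.07 Å (bond order 0.49), N3-C4 measures 1.73 Å (0.78).

Stay with N8-C9 and N3-C4 for one more stop. 97% of the way along that stretch, the energy lies at -47.2 kcal/mol; N8-C9 measures 1.48 Å (bond order 1.12), N3-C4 measures 1.38 Å (1.31).

Mind you, the point at 97% of that stretch is not the path's end: its energy stands 16.7 kcal/mol above the minimum at the product end of the path. For the step as drawn, the calculation arrives at a reaction energy that comes to -63.9 kcal/mol in electronic energy between the minima at the two ends of the path at B3LYP-D3(BJ)/def2-SVP in the gas phase.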